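What sits on the reacting atoms of `C[CH:8]=[C:9]=O.FC(F)[CH:1]=[O:7]>>C[C@@H:8]1[C:9](=O)[O:7][C@@H:1]1C(F)F`? C8 carries a methyl group and one hydrogen, and C1 carries a difluoromethyl group and one hydrogen.

The step drawn here, read from left to right, is a [2+2] cycloaddition of a ketene with a carbonyl compound to a beta-lactone.

What are the molecules on each side? On the left stand the ketene `C[CH:8]=[C:9]=O`, in which C8 is doubly bonded to C9, and the aldehyde `[O:7]=[CH:1]C(F)F`, in which C1 is doubly bonded to O7. On the right stands a single molecule, the beta-lactone `C[C@@H:8]1[C:9](=O)[O:7][C@@H:1]1C(F)F`. Its four-membered ring runs through C8, C9, O7 and C1, and C9 is its carbonyl carbon.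

Which bonds are new, and which are gone? C8-C1 and C9-O7 are the two new bonds. The C8-C9 double bond drops to a single bond, and the C1-O7 double bond drops to a single bond.

How is the product drawn at the reacting carbons? C8 and C1 each appear with a defined configuration.

A reaction energy is the difference between the separate, relaxed molecules of the two sides; the comparison is of electronic energies in the gas phase; only the level of the energy changes: the geometries are those of B3LYP-D3(BJ)/def2-SVP.

For this step the calculation gives a reaction energy of -39.1 kcal/mol at B3LYP-D3(BJ)/def2-SVP and of -31.1 kcal/mol at B3LYP-D3(BJ)/def2-TZVP; the shift is +8.0 kcal/mol.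

Within the class, over 383 counted steps, the median shift is +6.3 kcal/mol, with eight of ten between +5.4 kcal/mol and +7.4 kcal/mol; among those counted, this step lies over that span.

Given a further step of the class, the class's rule gives its reaction energy at B3LYP-D3(BJ)/def2-TZVP as the one at B3LYP-D3(BJ)/def2-SVP plus 6.3 kcal/mol; the margin is 1.1 kcal/mol, as far as that span reaches from the median; what the margin covers is the shift's spread among the counted steps, not the error of either level.

Applied to this step, the rule turns -39.1 kcal/mol into -32.8 kcal/mol (plus 6.3 kcal/mol); the value computed at B3LYP-D3(BJ)/def2-TZVP is -31.1 kcal/mol; the difference, 1.7 kcal/mol, is outside the margin. With the geometries unchanged, a better level, ωB97M-V/def2-TZVP, gives this step a reaction energy of -38.1 kcal/mol.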